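`CC[C:8](/[CH:3]=[N:2]/c1cccc(OC)c1)=[N+:9]=[N-:5]`

How much can the group on N2 move the barrier of this ring closure, when N2 is itself an end of the new bond? Take the 3-methoxyphenyl member as your drawing: `CC[C:8](/[CH:3]=[N:2]/c1cccc(OC)c1)=[N+:9]=[N-:5]>>CC[c:8]1[cH:3][n:2](-c2cccc(OC)c2)[n:5][n:9]1`.

What do you see on the left? An open chain. C8 carries an ethyl group and is the start of a diazo unit, with C8, N9 and N5 in a row. C8 is also joined to C3, and C3 is doubly bonded to N2. Now look at the right, at the product `CC[c:8]1[cH:3][n:2](-c2cccc(OC)c2)[n:5][n:9]1`. N2-N5 forms, and that closes the chain. The new ring has five atoms, two carbons and three nitrogens. In the drawing, N2-C3 and C8-N9 drop to single bonds and C3-C8 rises to a double bond. No bond breaks outright as drawn. All twelve members do exactly this, with the same ethyl group on C8.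

What differs, then? Only the group on N2, and it stands directly on one end of the new bond. Sort the twelve by the atom that joins this group to N2. Four are joined through a saturated carbon: dimethoxymethyl, acetoxymethyl, cyclobutyl and tert-butyl. Eight are joined through a carbon of a benzene ring, and you can sort those by where the extra group sits. Phenyl has none. In 2-fluorophenyl and 2-chlorophenyl the halogen is one ring bond away from the attachment carbon. In 3-methoxyphenyl, 3-cyanophenyl and 3,5-difluorophenyl the groups are two ring bonds away. In 4-fluorophenyl and 4-acetylphenyl the group is three ring bonds away, straight across the ring.

Does a benzene ring on N2 give a different climb from a saturated carbon? Does a halogen right beside the attachment carbon change anything? You need numbers now, and one convention covers them. Here the level is ωB97M-V/def2-TZVP//B3LYP-D3(BJ)/def2-SVP in the gas phase, energies are told in electronic energy and a barrier is measured from the minimum at the reactant end of the path, save where something else is named.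

Start with the member you have drawn and set it beside a ring with a halogen one bond from the attachment carbon, where the barrier in electronic energy above the minimum at the reactant end of the path at ωB97M-V/def2-TZVP//B3LYP-D3(BJ)/def2-SVP in the gas phase for the 3-methoxyphenyl member, 9.1 kcal/mol, and that for the 2-chlorophenyl member, 8.9 kcal/mol, are about the same. Now take two groups joined through a saturated carbon, where the barrier in electronic energy above the minimum at the reactant end of the path at ωB97M-V/def2-TZVP//B3LYP-D3(BJ)/def2-SVP in the gas phase for the dimethoxymethyl member, 9.2 kcal/mol, and that for the cyclobutyl member, 9.1 kcal/mol, are about the same. Next, put a saturated carbon against the other halogen ring, and you find that the barrier in electronic energy above the minimum at the reactant end of the path at ωB97M-V/def2-TZVP//B3LYP-D3(BJ)/def2-SVP in the gas phase for the tert-butyl member, 8.2 kcal/mol, and that for the 2-fluorophenyl member, 8.6 kcal/mol, are about the same. What about two rings with groups two ring bonds away? There the barrier in electronic energy above the minimum at the reactant end of the path at ωB97M-V/def2-TZVP//B3LYP-D3(BJ)/def2-SVP in the gas phase for the 3-cyanophenyl member, 9.4 kcal/mol, and that for the 3,5-difluorophenyl member, 9.3 kcal/mol, are about the same. Cross the classes once more, a ring against a saturated carbon, and the barrier in electronic energy above the minimum at the reactant end of the path at ωB97M-V/def2-TZVP//B3LYP-D3(BJ)/def2-SVP in the gas phase for the 4-acetylphenyl member, 9.2 kcal/mol, and that for the acetoxymethyl member, 9.2 kcal/mol, are about the same. Phenyl itself meets 4-fluorophenyl in the last pair, where the barrier in electronic energy above the minimum at the reactant end of the path at ωB97M-V/def2-TZVP//B3LYP-D3(BJ)/def2-SVP in the gas phase for the phenyl member, 9.0 kcal/mol, and that for the 4-fluorophenyl member, 9.1 kcal/mol, are about the same. Across all twelve you are looking at a range of 1.2 kcal/mol between the lowest and the highest value of the barrier in electronic energy above the minimum at the reactant end of the path at ωB97M-V/def2-TZVP//B3LYP-D3(BJ)/def2-SVP in the gas phase in the series.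

So where else might you look? Go to the saddle point and ask how far along the new bond is. You need one more definition for that. By bond order is meant the Wiberg bond order in the IAO basis, by charge the IAO charge, at B3LYP-D3(BJ)/def2-SVP. The transition state is early in all twelve members, and N2-N5 has covered 19% of the way to its product bond order at the transition state of the 3-methoxyphenyl member. Among the saturated groups, N2-N5 has covered 22% of the way to its product bond order at the transition state of the dimethoxymethyl member, and N2-N5 has covered 18% of the way to its product bond order at the transition state of the tert-butyl member.

One more quantity, and it belongs to the atom that carries the varying group: the charge on N2 in the reactant. What does each class of group leave there? Begin with the saturated carbons, where the calculation has N2 with a charge of -0.35 e at the reactant end of the path for the dimethoxymethyl member, N2 with a charge of -0.34 e at the reactant end of the path for the acetoxymethyl member and N2 with a charge of -0.32 e at the reactant end of the path for the tert-butyl member. Cyclobutyl completes that class with N2 with a charge of -0.31 e at the reactant end of the path for the cyclobutyl member. Turn to the benzene rings with nothing on them or a group straight across, and you meet N2 with a charge of -0.30 e at the reactant end of the path for the phenyl member, N2 with a charge of -0.31 e at the reactant end of the path for the 4-fluorophenyl member and N2 with a charge of -0.30 e at the reactant end of the path for the 4-acetylphenyl member. The two halogens beside the attachment carbon give N2 with a charge of -0.31 e at the reactant end of the path for the 2-fluorophenyl member and N2 with a charge of -0.31 e at the reactant end of the path for the 2-chlorophenyl member. The rings with groups two bonds away give N2 with a charge of -0.30 e at the reactant end of the path for the 3-methoxyphenyl member, N2 with a charge of -0.31 e at the reactant end of the path for the 3-cyanophenyl member and N2 with a charge of -0.31 e at the reactant end of the path for the 3,5-difluorophenyl member.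

Now lay those twelve charges against the twelve barriers and try to draw a straight line through them. Across the series the barrier in electronic energy above the minimum at the reactant end of the path at ωB97M-V/def2-TZVP//B3LYP-D3(BJ)/def2-SVP in the gas phase shows no usable straight-line relation with the charge on N2 at the reactant end of the path.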